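`N#C[C:4]([CH2:5][O:6][CH:7]=[CH2:9])=[CH2:3]`

Let me find the ring before anything else. Six atoms carry all the change: C3, C4, C5, O6, C7, C9. I read them off `N#C[C:4]([CH2:5][O:6][CH:7]=[CH2:9])=[CH2:3]`. C3 and C4 share a double bond. C4 also bears the cyano group and is joined to the methylene C5. C5 hangs on O6. O6 is joined to C7, and C7 has a double bond to C9.

Now the product, `N#C[C:4](=[CH2:5])[CH2:3][CH2:9][CH:7]=[O:6]`. C9-C3 forms. O6-C5 breaks. C7-O6 rises to a double bond, so an aldehyde appears. C5-C4 rises to a double bond. C9-C7 drops to a single bond. C4-C3 drops to a single bond. That makes six changes, one for each edge of the ring. The cyano group stays on C4 throughout.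

At the saddle point these six reacting atoms form the ring, and its shape is a boat. The saddle point and the minima on both sides were optimised at B3LYP-D3(BJ)/def2-SVP.

How high is the barrier? Before any energy I fix the convention: what follows is electronic energy at B3LYP-D3(BJ)/def2-SVP in the gas phase wherever nothing else is named, with each barrier counted from the reactant at its lowest located minimum. For the climb the calculation gives a barrier of 31.0 kcal/mol in electronic energy above the reactant at its lowest located minimum at B3LYP-D3(BJ)/def2-SVP in the gas phase. For the whole step it gives a reaction energy of -18.2 kcal/mol in electronic energy between the separate, relaxed molecules of the two sides at B3LYP-D3(BJ)/def2-SVP in the gas phase.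

What does the dispersion term do to this number? The calculation finds that at B3LYP-D3(BJ)/def2-SVP, in electronic energy, the D3(BJ) dispersion term lowers the barrier, counted from the reactant at its lowest located minimum, by 2.7 kcal/mol.

What does the other basis set give with the functional kept? There the calculation gives a barrier of 30.0 kcal/mol in electronic energy above the reactant at its lowest located minimum at B3LYP-D3(BJ)/def2-TZVP//B3LYP-D3(BJ)/def2-SVP in the gas phase.

Now I change the functional, one at a time. How does the barrier move? According to the calculation, going from B3LYP-D3(BJ)/def2-SVP to PBE0-D3(BJ)/def2-SVP//B3LYP-D3(BJ)/def2-SVP, in electronic energy in the gas phase, raises the barrier, counted from the reactant at its lowest located minimum, by 1.7 kcal/mol. Next, going from B3LYP-D3(BJ)/def2-SVP to ωB97X-D/def2-SVP//B3LYP-D3(BJ)/def2-SVP, in electronic energy in the gas phase, raises the barrier, counted from the reactant at its lowest located minimum, by 5.5 kcal/mol. Then going from B3LYP-D3(BJ)/def2-SVP to ωB97M-V/def2-SVP//B3LYP-D3(BJ)/def2-SVP, in electronic energy in the gas phase, raises the barrier, counted from the reactant at its lowest located minimum, by 5.8 kcal/mol.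

I want all the barriers side by side. In the calculation, on the geometries optimised at B3LYP-D3(BJ)/def2-SVP, the saddle point's and those of the minima on both sides, the barrier in electronic energy above the reactant at its lowest located minimum in the gas phase comes to 33.7 kcal/mol at B3LYP/def2-SVP, 30.0 kcal/mol at B3LYP-D3(BJ)/def2-TZVP, 32.6 kcal/mol at PBE0-D3(BJ)/def2-SVP, 36.8 kcal/mol at ωB97M-V/def2-SVP, 36.5 kcal/mol at ωB97X-D/def2-SVP and 31.0 kcal/mol at B3LYP-D3(BJ)/def2-SVP.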